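The forecaster thought of the boron as an internal Lewis acid on seeing the two structures. The step as drawn is `CO[B:8](OC)[CH2:6][C:5]#[CH:9].CC(C)(Br)[CH:1]=[O:7]>>CO[B:8](OC)[O:7][C@H:1](C(C)(C)Br)[CH:9]=[C:5]=[CH2:6]`. The step drawn here, read from left to right, is a propargylboration of an aldehyde, in which the far end of the triple bond takes the carbonyl carbon over a ring of six. Partner A is `[CH:9]#[C:5][CH2:6][B:8](OC)OC`, which bears C5, C6, B8 and C9, and partner B is `CC(C)(Br)[CH:1]=[O:7]`, which bears C1 and O7.

Reading along the labels, B8 carries two methoxy groups and the methylene carbon C6. C6 is joined to the alkyne carbon C5, and C9 is the terminal carbon of that triple bond. On the other side, the aldehyde carbon C1 is joined to O7 and to a carbon that bears two methyl groups and a bromine. Following the labels round gives C9, C5, C6, B8, O7 and C1 as the chain that the two new bonds close. C9-C1 forms, B8-O7 forms and C6-B8 breaks. In the drawn product C5 stands doubly bonded to both C6 and C9, C1-O7 has dropped from a double to a single bond, and O7 sits between C1 and boron.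

The forecaster reasoned that the two methoxy groups would make B8 a weaker acid and raise the barrier somewhat. It reasoned that the bromine would make C1 more electrophilic and lower the barrier a little. The forecaster judged that the group bearing the bromine would also hinder the approach of the boron and push the barrier back up. It concluded that these effects would roughly cancel. For the geometry, the forecaster expected O7 to be fairly close to B8 while C9 and C1 would still be joined only by a partial bond. The forecaster reasoned that C6-B8 should stretch only modestly because the sliding of the triple bond toward the product would need little elongation. With the carbon-carbon bond partly made and the breaking bond partly stretched, the transition state should sit centrally between reactant and product.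

The calculation now takes over. What follows is electronic energy at ωB97M-V/def2-TZVP on geometries from B3LYP-D3(BJ)/def2-SVP in the gas phase wherever nothing else is named, with each barrier counted from the separated molecules. The height of the step is best approached through its parts, distortion and interaction. The electronic distortion energy of partner B at B3LYP-D3(BJ)/def2-SVP in the gas phase, 11.2 kcal/mol, is smaller than that of partner A, 36.3 kcal/mol. At the geometry level itself, the 36.3 kcal/mol of electronic energy to distort partner A, the 11.2 kcal/mol of electronic energy to distort partner B and the electronic interaction energy of -44.8 kcal/mol between them add up to the barrier of 2.7 kcal/mol in electronic energy above the separated molecules at B3LYP-D3(BJ)/def2-SVP in the gas phase. The saddle point then comes with a barrier of 7.1 kcal/mol in electronic energy above the separated molecules at ωB97M-V/def2-TZVP//B3LYP-D3(BJ)/def2-SVP in the gas phase. The blind forecast of 16.0 kcal/mol for the barrier in electronic energy above the separated molecules at ωB97M-V/def2-TZVP//B3LYP-D3(BJ)/def2-SVP in the gas phase lies 8.9 kcal/mol over the calculated value. The whole step closes with a reaction energy in electronic energy between the separate, relaxed molecules of the two sides at ωB97M-V/def2-TZVP//B3LYP-D3(BJ)/def2-SVP in the gas phase that comes to -45.7 kcal/mol.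

The saddle point itself has a single imaginary frequency of 285i cm-1, and C9-C1 makes up 80% of the stretching of the three forming and breaking bonds in the imaginary mode. The optimised structure has a C9-C1 distance of 2.26 Å at the transition state. The forecast of 2.25 Å for C9-C1 is 0.01 Å shorter than the calculated value and counts as a hit. The breaking bond is the next question, and the path starts from a C6-B8 distance of 1.60 Å at the reactant end of the path and passes through a C6-B8 distance of 1.73 Å at the transition state. The forecast of 1.72 Å for C6-B8 is 0.01 Å shorter than the calculated value and counts as a hit.

How far have the bonds come at that point? By bond order is meant the Wiberg bond order in the IAO basis, by charge the IAO charge, at B3LYP-D3(BJ)/def2-SVP. The bond order of C9-C1 at the transition state, 0.27, is smaller than that of B8-O7, 0.65. In terms of progress, C9-C1 has covered 27% of the way to its product bond order at the transition state, and B8-O7 has covered 59% of the way to its product bond order. C6-B8 has covered 26% of the way to its product bond order. Along the path the bonds change in one stage, and along the path B8-O7 changes before C6-B8. The three forming and breaking bonds have made 37% of their change in bond order on average at the transition state. The blind forecast that the transition state would be central does not hold: the saddle point is early.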